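`Clc1ccccc1[N:4]=[N+:9]=[N-:1].c1cc([C:7]#[CH:8])co1`

I read the drawing first. The azide is joined to an aryl ring through N4, and a chlorine sits on the ring carbon next to the one bearing N4. The alkyne carries a furan ring on C7. C8 carries only a hydrogen. The step as drawn is `Clc1ccccc1[N:4]=[N+:9]=[N-:1].c1cc([C:7]#[CH:8])co1>>Clc1ccccc1-[n:4]1[n:9][n:1][cH:8][c:7]1-c1ccoc1`. Two bonds form: N4-C7 and N1-C8. A ring of five atoms closes. The step drawn here, read from left to right, is a 1,3-dipolar cycloaddition of an azide to an alkyne.

The forecaster reasoned that neither partner carried a strong donor or acceptor. It expected a large frontier-orbital gap in either direction. It expected the bending of the linear azide and the linear alkyne toward the ring to cost distortion energy. The forecaster argued that the aryl and furan groups on adjacent ring atoms should nudge the barrier up. The furan ring was thought to help only a little. The forecaster reasoned that two pi bonds would give way to two sigma bonds and a new ring. It expected the loss of the azide's instability to add to the energy released.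

Now I fix my terms. Here the level is ωB97M-V/def2-TZVP//B3LYP-D3(BJ)/def2-SVP in the gas phase, energies are told in electronic energy and a barrier is measured from the separated molecules, save where something else is named. I start with the bare climb. The saddle point sits at a barrier of 17.2 kcal/mol above the separated molecules, in electronic energy at ωB97M-V/def2-TZVP//B3LYP-D3(BJ)/def2-SVP in the gas phase. The blind forecast of 24.0 kcal/mol for the barrier in electronic energy above the separated molecules at ωB97M-V/def2-TZVP//B3LYP-D3(BJ)/def2-SVP in the gas phase turned out 6.8 kcal/mol too high.

I go on to zero-point energy. That step brings a barrier of 17.8 kcal/mol above the separated molecules, in electronic energy with zero-point energy at ωB97M-V/def2-TZVP//B3LYP-D3(BJ)/def2-SVP in the gas phase. Enthalpy is next, with a barrier of 17.5 kcal/mol above the separated molecules, in enthalpy at ωB97M-V/def2-TZVP//B3LYP-D3(BJ)/def2-SVP in the gas phase.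

Next I write down a barrier of 30.6 kcal/mol above the separated molecules, in free energy (harmonic, 1 atm) at ωB97M-V/def2-TZVP//B3LYP-D3(BJ)/def2-SVP in the gas phase. At B3LYP-D3(BJ)/def2-SVP in the gas phase, free energy (harmonic, 1 atm) in place of electronic energy raises the barrier, counted from the separated molecules, by 13.4 kcal/mol.

Then the soft vibrations. The treatment of low modes after Grimme gives each vibration an entropy between that of a harmonic oscillator and that of a free rotor, the softer the vibration the closer to the rotor, while zero-point energy and enthalpy stay harmonic. With that treatment I get a barrier of 31.8 kcal/mol above the separated molecules, in free energy (low modes after Grimme, 1 atm) at ωB97M-V/def2-TZVP//B3LYP-D3(BJ)/def2-SVP in the gas phase.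

The standard state changes next. The harmonic count gives a barrier of 28.7 kcal/mol above the separated molecules, in free energy (harmonic, 1 M) at ωB97M-V/def2-TZVP//B3LYP-D3(BJ)/def2-SVP in the gas phase. The low-mode count brings a barrier of 29.9 kcal/mol above the separated molecules, in free energy (low modes after Grimme, 1 M) at ωB97M-V/def2-TZVP//B3LYP-D3(BJ)/def2-SVP in the gas phase.

Now I move the starting point to the complex. From there I write a barrier of 24.4 kcal/mol above the complex of the two partners, in electronic energy at ωB97M-V/def2-TZVP//B3LYP-D3(BJ)/def2-SVP in the gas phase. I also note a barrier of 25.6 kcal/mol above the complex of the two partners, in free energy (harmonic, 1 atm) at ωB97M-V/def2-TZVP//B3LYP-D3(BJ)/def2-SVP in the gas phase. How far apart do the two zeros lie? Counted from the complex of the two partners the barrier in electronic energy at B3LYP-D3(BJ)/def2-SVP in the gas phase is 9.0 kcal/mol higher than counted from the separated molecules. One caution: in a basis of this size each partner borrows the other's basis functions once the two are close, which lowers the complex and the transition state by a few kcal/mol against the separated molecules (basis-set superposition).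

Where does the step lead? The step has a reaction energy that comes to -73.5 kcal/mol between the separate, relaxed molecules of the two sides, in electronic energy at ωB97M-V/def2-TZVP//B3LYP-D3(BJ)/def2-SVP in the gas phase. The blind forecast of -55.0 kcal/mol for the reaction energy in electronic energy between the separate, relaxed molecules of the two sides at ωB97M-V/def2-TZVP//B3LYP-D3(BJ)/def2-SVP in the gas phase turned out 18.5 kcal/mol too high. The path has a reaction energy that comes to -66.3 kcal/mol between the minima at the two ends of the path, in electronic energy at ωB97M-V/def2-TZVP//B3LYP-D3(BJ)/def2-SVP in the gas phase. The path also has a reaction energy that comes to -62.4 kcal/mol between the minima at the two ends of the path, in electronic energy at B3LYP-D3(BJ)/def2-SVP in the gas phase.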